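On seeing `CC(C)[CH2:5][C:8](=O)[N-:6][Cl:1]>>CC(C)[CH2:5][N:6]=[C:8]=O.[Cl-:1]`, the eye goes to the anionic nitrogen N6, bonded to the carbonyl carbon C8 and to the chlorine Cl1. As drawn, from left to right, this step is a Hofmann rearrangement of an N-haloamide anion to an isocyanate and a halide ion. C5 is the methylene carbon of the chain on C8, and in the product it stands on N6. C5-N6 forms, C5-C8 breaks, N6-Cl1 breaks, and C8-N6 rises to a double bond. C8 keeps its oxygen throughout. The reactant carries one negative charge, drawn on N6, and the products carry it on the departing chloride.

The forecaster reasoned that the lone pair on nitrogen would push toward the C5-C8 bond and expel chloride as C5 slid across. The forecaster thought that a primary alkyl carbon would offer limited support for the partial positive character developing at the migrating carbon. Chloride should leave readily, and the anionic nitrogen should assist strongly. The forecaster concluded that these opposing influences would settle the barrier between them. For the geometry the forecaster pictured a bridged transition state with C5 partly bonded to both termini. The C5-C8 bond should be stretched noticeably from a normal single bond, and the forming C5-N6 bond should still be long. Loss of chloride was expected to be advanced by then. The forecaster judged that these features would balance in a roughly central transition state.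

The computed saddle point has a single imaginary frequency of 451i cm-1, and the path has a single stage. The bond to be broken comes under view with C5-C8, which the calculation takes from a C5-C8 distance of 1.53 Å at the reactant end of the path to a C5-C8 distance of 1.71 Å at the transition state. The forecast of 1.90 Å for C5-C8 was 0.19 Å too long. The forming bond comes next, with a C5-N6 distance of 2.08 Å and a C5-N6 distance of 1.44 Å at the product end of the path. The blind forecast of 2.05 Å for C5-N6 at the transition state was 0.03 Å too short, which counts as a hit. The chlorine departs along N6-Cl1, which goes from an N6-Cl1 distance of 1.82 Å at the reactant end of the path to an N6-Cl1 distance of 2.48 Å at the transition state.

How high does the path climb to reach this structure? What follows is electronic energy with zero-point energy at ωB97M-V/def2-TZVP on geometries from B3LYP-D3(BJ)/ma-def2-SVP (with p functions on hydrogen) in a conductor-like polarizable continuum model of water wherever nothing else is named, with each barrier counted from the minimum at the reactant end of the path; the geometries were optimised in that medium too. For the whole step the calculation gives a barrier in electronic energy with zero-point energy above the minimum at the reactant end of the path at ωB97M-V/def2-TZVP//B3LYP-D3(BJ)/ma-def2-SVP (with p functions on hydrogen) in a conductor-like polarizable continuum model of water that comes to 19.1 kcal/mol. The blind forecast of 22.0 kcal/mol for the barrier in electronic energy with zero-point energy above the minimum at the reactant end of the path at ωB97M-V/def2-TZVP//B3LYP-D3(BJ)/ma-def2-SVP (with p functions on hydrogen) in a conductor-like polarizable continuum model of water was 2.9 kcal/mol too high. The two ends of the path are related by a -38.4 kcal/mol reaction energy in electronic energy with zero-point energy between the minima at the two ends of the path at ωB97M-V/def2-TZVP//B3LYP-D3(BJ)/ma-def2-SVP (with p functions on hydrogen) in a conductor-like polarizable continuum model of water.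

How is the charge shared out on the way to the transition state? Bond orders are Wiberg bond orders in the IAO basis and charges are IAO charges, at B3LYP-D3(BJ)/ma-def2-SVP (with p functions on hydrogen). The chlorine atom carries -0.16 e on Cl1 at the reactant end of the path and then -0.75 e on Cl1 at the transition state. N6 has -0.54 e on N6 at the reactant end of the path and then -0.33 e on N6 at the transition state. The migrating carbon C5 has -0.27 e on C5 at the reactant end of the path and then -0.19 e on C5 at the transition state. The carbonyl carbon C8 has 0.38 e on C8 at the reactant end of the path and then 0.43 e on C8 at the transition state.

The bonds in play show a C5-N6 bond order of 0.28, a C5-C8 bond order of 0.59 and an N6-Cl1 bond order of 0.28. The carbon-nitrogen link within the carbonyl unit has a C8-N6 bond order of 1.73. Set side by side, the bond order of C5-C8 at the transition state, 0.59, is larger than that of N6-Cl1, 0.28.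

How far has each bond travelled? For the two bonds at C5, C5-N6 has covered 27% of the way to its product bond order at the transition state, and C5-C8 has covered 37% of the way to its product bond order. At the chlorine end, N6-Cl1 has covered 69% of the way to its product bond order. In the sequence of events, along the path C5-N6 lags behind N6-Cl1, and along the path C5-C8 lags behind N6-Cl1. In the motion across the saddle point, of the stretching of the three forming and breaking bonds in the imaginary mode, N6-Cl1 makes up 48%. The three forming and breaking bonds have made 44% of their change in bond order on average at the transition state. The blind forecast that the transition state would be central holds: the transition state is central.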